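The bonds that form and break stand in the step `CCSc1ccc(-c2ccccn2)c2c1[C:6](=[O:3])CCC2.[FeH2:1]<-1<-2(<-[P:2](C(C)C)(C(C)C)CC[NH:9]1CC[P:4]2(C(C)C)C(C)C)<-[C-]#[O+]>>CCSc1ccc(-c2ccccn2)c2c1[C@H:6]([O-:3])CCC2.[FeH+:1]<-1<-2(<-[C-]#[O+])<-[NH:9](CC[P:4]2(C(C)C)C(C)C)CC[P:2]1(C(C)C)C(C)C`: in the drawing C6-H1a forms while Fe1-H1a breaks. The step is the shift of a hydride from a pincer complex of iron to a carbonyl group, as far as the ion pair. The carbonyl partner is a ketone, in which C6 carries O3 and belongs to a carbon ring fused to a benzene ring. The neural network potential OrbMol v2 yielded both geometries and energies. Methylene groups complete that carbon ring. The benzene ring bears an ethylsulfanyl group on the carbon next to the one joined to C6, and it also bears a pyridine ring, attached through the carbon beside the pyridine nitrogen. In the drawing an arrow marks a bond for which the ligand gives both electrons. At the start Fe1 carries carbon monoxide and an amine pincer with two diisopropylphosphino arms. Within that pincer, N9 is linked by ethylene bridges to P2 and P4, and it carries H9. Fe1 also holds H1a and H1b as hydrides. In the product drawing, O3 carries a negative charge, Fe1 carries a positive charge, and C6 has become a stereocentre.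

The drawing leaves several matters open. Do the partners meet before the hydride moves? Which spin state does the complex carry? Does H9 leave N9 along the way, and does it reach O3? Does H1a part from Fe1 entirely?

The shape answers these point by point. At the start the two molecules form a single complex. The complex was taken as a singlet throughout. No bond lengths are given for the start and the end, as too few were checked. The moving hydrogen comes first: C6-H1a is 1.58 Å at the top, and Fe1-H1a measures 1.70 Å at the top. The amine hydrogen and its acceptor come next: O3···H9 measures 1.68 Å at the top, and N9-H9 reads 1.04 Å at the top. The carbonyl group and the hydride left on iron follow: at the top O3-C6 comes to 1.26 Å, and Fe1-H1b is 1.52 Å at the top. The pincer atoms on the metal finish the list: Fe1-N9 reads 2.06 Å at the top, and at the top Fe1-P2 stands at 2.22 Å. Fe1-P4 is 2.22 Å at the top. At the end H9 is still on N9 and holds O3, and the two ions lie together as a pair. The drawing omits it, but at the end H1a is still held by Fe1 as well.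

Energies come last. OrbMol v2 imitates ωB97M-V/def2-TZVPD, and a small network taught at this level on similar steps corrected its electronic energies. The electronic energies include no zero-point energy, and a hydrogen moves in this step. The scale is gas-phase electronic energy, from the starting minimum. The path to the ion pair crosses a 13.7 kcal/mol barrier. One conformer and arrangement of the partners was followed, and a lower one may exist. The step ends 10.2 kcal/mol above its start.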